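The forecaster could see the structures, the bonds that change, the level and the medium. It could see no energy, no length and no bond order. I start from the same place. The step is drawn as `[CH:9]#[N+:5][CH2-:4].C1C[CH:6]=[C:7](C2OCCO2)C1>>C1C[C@@H:6]2[CH:9]=[N:5][CH2:4][C@:7]2(C2OCCO2)C1`. The step drawn here, read from left to right, is a 1,3-dipolar cycloaddition of a nitrile ylide to an alkene. Partner A is `[CH:9]#[N+:5][CH2-:4]`, which bears C4, N5 and C9, and partner B is `[CH:6]1=[C:7](C2OCCO2)CCC1`, which bears C6 and C7.

I read the drawing slowly. C9 is a terminal carbon with one hydrogen, joined to N5 by a triple bond. N5 carries the formal positive charge. C4 carries the formal negative charge and two hydrogens. Partner B is a five-membered carbocycle with one double bond. That double bond runs between C6 and C7. C6 carries one hydrogen. C7 carries no hydrogen and bears the acetal group. That group is a ring with two oxygens. Two bonds form: C9-C6 and C4-C7. C6-C7 drops to a single bond, and N5-C9 drops to a double bond. The product holds a new five-membered ring that contains the nitrogen. C7 ends up with four carbon neighbours.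

Now I follow the forecaster. The forecaster reasoned that a nitrile ylide would be among the most reactive dipoles. It thought the alkene would give the dipole little electronic push. The step should then run on the raw reactivity of the dipole, and the barrier should be low. The forecaster argued that C7 would raise the barrier somewhat because it would become a quaternary center. C4 would have to reach the substituted carbon C7, and that contact should stay long. The bond from C9 to the methine C6 should meet little resistance, and it should come in shorter. The forecaster reasoned that a very reactive dipole and a strongly exothermic step would place the transition state early. It pictured long forming bonds and reactants that would hardly be deformed.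

Now the calculation, one item at a time. The setting, unless another is named: electronic energy with zero-point energy, ωB97M-V/def2-TZVP//B3LYP-D3(BJ)/def2-SVP, the gas phase, with a barrier measured from the complex of the two partners. The two ends of the path come first. Between them the calculation has a -69.5 kcal/mol reaction energy in electronic energy with zero-point energy between the minima at the two ends of the path at ωB97M-V/def2-TZVP//B3LYP-D3(BJ)/def2-SVP in the gas phase. Next I ask what the partners spend and get back at the saddle point. The 10.7 kcal/mol of electronic energy to distort partner A, the 6.4 kcal/mol of electronic energy to distort partner B and the electronic interaction energy of -13.2 kcal/mol between them add up to the barrier of 3.9 kcal/mol in electronic energy above the separated molecules at B3LYP-D3(BJ)/def2-SVP in the gas phase. The number I need is a barrier of 12.3 kcal/mol in electronic energy with zero-point energy above the complex of the two partners at ωB97M-V/def2-TZVP//B3LYP-D3(BJ)/def2-SVP in the gas phase. The blind forecast of 9.0 kcal/mol for the barrier in electronic energy with zero-point energy above the complex of the two partners at ωB97M-V/def2-TZVP//B3LYP-D3(BJ)/def2-SVP in the gas phase lies 3.3 kcal/mol under the calculated value.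

Now the frontier orbitals. On one side stand the HOMO of partner A at -5.8 eV at B3LYP-D3(BJ)/def2-SVP and the LUMO of partner A at -0.4 eV at B3LYP-D3(BJ)/def2-SVP. On the other side stand the HOMO of partner B at -6.6 eV at B3LYP-D3(BJ)/def2-SVP and the LUMO of partner B at 0.3 eV at B3LYP-D3(BJ)/def2-SVP. The gap from the HOMO of partner A to the LUMO of partner B at B3LYP-D3(BJ)/def2-SVP, 6.1 eV, and the gap from the HOMO of partner B to the LUMO of partner A at B3LYP-D3(BJ)/def2-SVP, 6.1 eV, are about the same.

Now the geometry of the saddle point. One new bond is my next question. The optimised structure has C9-C6 measuring 2.39 Å at the transition state. The forecast of 2.20 Å for C9-C6 is 0.19 Å shorter than the calculated value. For the second new bond I read C4-C7 measuring 2.50 Å. The forecast of 2.50 Å for C4-C7 is exactly the calculated value and counts as a hit. The closed ring has C9-C6 measuring 1.51 Å at the product end of the path and C4-C7 measuring 1.56 Å. The motion across the saddle has a single imaginary frequency of 391i cm-1. Of the stretching of the two forming bonds in the imaginary mode, C9-C6 makes up 52%. The path has a single stage.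

I need one more measure. By bond order is meant the Wiberg bond order in the IAO basis, by charge the IAO charge, at B3LYP-D3(BJ)/def2-SVP. With that, the two new bonds stand at a C9-C6 bond order of 0.25 at the transition state and a C4-C7 bond order of 0.22. The drawn double bond C6-C7 shows a C6-C7 bond order of 1.60, and N5-C4 shows an N5-C4 bond order of 1.46. Charge crosses between the partners as well. Partner A has given up 0.09 e of charge at the transition state, and partner B has taken up 0.09 e of charge at the transition state. Now the distance covered on the way to the product. C9-C6 has covered 25% of the way to its product bond order at the transition state, and C4-C7 has covered 22% of the way to its product bond order. On average the two forming bonds stand at 24% of their change in bond order. At the transition state, C9-C6 and C4-C7 are about equally far along. The blind forecast that the transition state would be early holds: the transition state is early.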